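`CO/[CH:4]=[CH:3]\[CH:7]=[CH2:8].FC[CH:1]=[O:5]`

In both reactions the diene `[CH2:8]=[CH:7]/[CH:3]=[CH:4]\OC` carries a methoxy group on C4, and its other end, C8, is a bare methylene. The partner is an aldehyde with the carbonyl carbon C1 and the carbonyl oxygen O5, and C1 bears a methylene group. The two members differ in what stands on that methylene: a fluoro group in `[O:5]=[CH:1]CF`, a difluoromethyl group in `[O:5]=[CH:1]CC(F)F`. The methylene that carries the varied group is next to C1, an atom that gains a bond, and the varied group itself sits on no reacting atom. The difluoromethyl member is drawn in full as `CO/[CH:4]=[CH:3]\[CH:7]=[CH2:8].FC(F)C[CH:1]=[O:5]>>CO[C@@H:4]1[CH:3]=[CH:7][CH2:8][O:5][C@@H:1]1CC(F)F`. C4-C1 forms and C8-O5 forms, and a ring of six atoms closes in the product. Within that ring C1-O5 drops to a single bond, C4-C3 drops to a single bond, C7-C8 drops to a single bond and C3-C7 rises to a double bond. The fluoro member changes the same bonds.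

What does the exchange of the group do to the barrier? What happens at C4-C1, the new bond on C1? And what happens at C8-O5, the new bond on the oxygen that C1 holds? The level is ωB97M-V/def2-TZVP//B3LYP-D3(BJ)/def2-SVP in the gas phase, the energies are given in electronic energy and a barrier is counted from the separated molecules, unless something else is named. Across the pair, from the fluoro member to the difluoromethyl member the barrier in electronic energy above the separated molecules at ωB97M-V/def2-TZVP//B3LYP-D3(BJ)/def2-SVP in the gas phase goes up by 2.4 kcal/mol, from 29.1 kcal/mol to 31.5 kcal/mol.

Now the two transition states, taken with the remaining questions. Each is exo, with the reacting atoms in a ring of six. The varied group stands one carbon away from C1. The bond to look at next is C4-C1: how long is it in each member, and what share of its change in bond order has it made? Then C8-O5 comes up, with the same two questions. The bond orders are of Wiberg's kind, in the IAO basis, at B3LYP-D3(BJ)/def2-SVP. The two members are about the same in the C4-C1 distance, the C8-O5 distance, the share of its change in bond order that C4-C1 has made and the share of its change in bond order that C8-O5 has made, all at the transition state.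

Where does each transition state stand on the path between reactants and product? In the calculation, the transition state is central in both members. The end of the path is the product ring, with the new bonds in place and the varied group still on its methylene. For the two members, the reaction energy in electronic energy between the separate, relaxed molecules of the two sides at ωB97M-V/def2-TZVP//B3LYP-D3(BJ)/def2-SVP in the gas phase for the fluoro member, -25.2 kcal/mol, and that for the difluoromethyl member, -26.1 kcal/mol, are about the same. Last comes the pair of barriers from the geometry calculations: the barrier in electronic energy above the separated molecules at B3LYP-D3(BJ)/def2-SVP in the gas phase for the difluoromethyl member, 26.6 kcal/mol, is higher than that for the fluoro member, 22.5 kcal/mol.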